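Let us take this case from the side of somebody who has no computer. What could the forecaster see? Only the drawn structures, the list of bonds that change, and the question asked. What could it not see? Any number of the calculation. Here is the reaction as drawn: `C/[N+:9]([CH2-:7])=[CH:8]\C#N.C[Se][CH:3]=[CH2:6]>>C[Se][C@@H:3]1[CH2:7][N:9](C)[C@@H:8](C#N)[CH2:6]1`. To fix the names, partner A is `[CH2-:7]/[N+:9](C)=[CH:8]/C#N`, which bears C7, C8 and N9, and partner B is `[CH2:6]=[CH:3][Se]C`, which bears C3 and C6. In partner A, the methylated nitrogen N9 stands between two carbon ends: C7 bears only hydrogens, and C8 bears the cyano group. In partner B, C3 bears the methylselanyl group and C6 is the methylene end of the double bond. Two bonds form, C8-C6 and C7-C3, and the product is a five-membered ring with one nitrogen in it.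

How did the forecaster get from there to lengths? The forecaster reasoned that the cyano group would pull density away from C8 and make it the electrophilic end of partner A, which is probably mistaken: in the usual picture, that group stabilises negative charge on C8 and the electrophilic end is C7. The forecaster likewise thought that C7 would be the more nucleophilic end, though that end is probably C8. On the alkene, the forecaster argued that the lone pairs of selenium would push density toward C6. In its view, the strongest pairing should then be that of C6 with C8, so the forecaster expected C8-C6 to be the shorter of the two new bonds at the saddle point. C7-C3 was expected to trail at a greater distance.

And the barrier? The forecaster judged that partner A would be a reactive species of high energy and that partner B would be an alkene of middling readiness. It reasoned that the cyano group would steady partner A and so add something to the climb. With both new bonds expected to be still long, the forecaster concluded that the saddle point should come early on the path.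

Now you turn to the optimised structure. It is the exo saddle point, and it has a single imaginary frequency of 300i cm-1. Where does the bond next to the cyano group stand? The geometry shows C8-C6 measuring 2.40 Å at the transition state. On this distance, the forecast of 2.20 Å for C8-C6 is 0.20 Å shorter than the calculated value. What about the other new bond? There the structure has C7-C3 measuring 2.42 Å. The forecast of 2.45 Å for C7-C3 is 0.03 Å longer than the calculated value and counts as a hit. You can set the two side by side: C8-C6 at the transition state, 2.40 Å, and C7-C3, 2.42 Å, are about the same.

Lengths are one way of asking how far a bond has come; bond orders are another. A word on definitions before you use them: the charges are IAO charges and the bond orders are of Wiberg's kind, in the IAO basis, at B3LYP-D3(BJ)/def2-SVP. By that count, C8-C6 has made 28% of its change in bond order at the transition state, and C7-C3 has made 28% of its change in bond order. The double bond of partner B keeps a bond order of 1.65 for C6-C3. Which way does charge move between the two molecules? In the calculation, partner A has given up 0.11 e of charge at the transition state. As to the place of the saddle point on the path, the blind forecast that the transition state would be early holds: the saddle point is early.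

That leaves the energies, and you need a convention for them: unless something else is named, an energy here is an electronic energy at ωB97M-V/def2-TZVP on geometries from B3LYP-D3(BJ)/def2-SVP in the gas phase, and a barrier is counted from the separated molecules. How high is the climb, and what is it made of? At the level of the geometry the climb can be taken apart: the 7.6 kcal/mol of electronic energy to distort partner A, the 7.8 kcal/mol of electronic energy to distort partner B and the electronic interaction energy of -16.2 kcal/mol between them add up to the barrier of -0.8 kcal/mol in electronic energy above the separated molecules at B3LYP-D3(BJ)/def2-SVP in the gas phase. For the whole reaction the calculation gives a -64.2 kcal/mol reaction energy in electronic energy between the separate, relaxed molecules of the two sides at ωB97M-V/def2-TZVP//B3LYP-D3(BJ)/def2-SVP in the gas phase. The saddle point itself comes with a 1.3 kcal/mol barrier in electronic energy above the separated molecules at ωB97M-V/def2-TZVP//B3LYP-D3(BJ)/def2-SVP in the gas phase. Against that value, the blind forecast of 13.0 kcal/mol for the barrier in electronic energy above the separated molecules at ωB97M-V/def2-TZVP//B3LYP-D3(BJ)/def2-SVP in the gas phase lies 11.7 kcal/mol over the calculated value.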